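Two bonds are at issue in `c1ccc2Oc3ccccc3[C@]3(C[C@@H](CC3)N3CCC(F)(CC3)[C:2](=O)[O-:5])Cc2c1.[Br:7][CH2:9]c1ccc(F)cc1>>C1c2c(Oc3ccccc3[C@@]31C[C@H](N1CCC([C:2]([O:5][CH2:9]c4ccc(cc4)F)=O)(F)CC1)CC3)cccc2.[Br-:7]`: O5-C9 forms and C9-Br7 breaks. The drawing shows a halide displacement at carbon by a carboxylate.

On the left, the substrate carries its formal negative charge on O5, one of the two oxygens of a carboxylate group whose carbon is C2. That group stands on a ring carbon that also bears fluorine. This ring is six-membered and holds a nitrogen atom. The nitrogen is joined to a five-membered carbon ring, which shares one atom with a seven-membered ring that contains oxygen and is fused to two benzene rings. In the fluorobenzyl bromide, C9 is a methylene carbon bonded to Br7 and to a benzene ring, and that ring bears fluorine para to C9. On the right, O5 is bonded to both C2 and C9 in an ester, and the negative charge sits on the bromide.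

How long are the two reacting bonds at the saddle point? The carbon-bromine bond of the reactant gives the reference, with C9-Br7 at 1.98 Å at the reactant end of the path. The optimised saddle point has O5-C9 at 2.08 Å and C9-Br7 at 2.45 Å at the saddle. The new ester linkage appears with an O5-C9 distance of 1.45 Å at the path's end.

For the next question, note that GFN2-xTB yielded the Wiberg bond orders and the charges. How far has each bond changed at the transition state? The two reacting bonds show a bond order of 0.27 for O5-C9 in the transition state and a bond order of 0.51 for C9-Br7. O5 has a third bond to consider, drawn single on both sides of the reaction. What does the calculation find for it? The same structure has a bond order of 1.41 for C2-O5.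

Which partner gives electrons? The substrate has given up charge at the transition state, and the fluorobenzyl bromide has taken up charge at the saddle point.

How high is the step?
The neural network potential OrbMol v2 gave the structures and energies. Values are gas-phase electronic energy, measured from the partners' complex, except where stated. The calculation assigns this step a 13.1 kcal/mol barrier. The barrier comes from one initial conformer. The potential was fitted to ωB97M-V/def2-TZVPD.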